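Take the drawing as it stands: `C/[N+:9]([CH2-:5])=[CH:6]/C#N.C1CC1[CH:2]=[CH2:4]>>C[N:9]1[CH2:5][C@H:2](C2CC2)[CH2:4][C@H:6]1C#N`. Which groups sit at the reacting atoms? C6 carries a cyano group and one hydrogen, and its neighbour N9 carries a methyl group; C2 carries a cyclopropyl group and one hydrogen. As drawn, from left to right, this step is a 1,3-dipolar cycloaddition of an azomethine ylide to an alkene.

On the left you have two molecules. The first, `[CH2-:5]/[N+:9](C)=[CH:6]\C#N`, has a chain of three atoms, C5, N9 and C6: C5 is a methylene end with a formal negative charge, and N9 has a formal positive charge and a double bond to C6. The second, `[CH2:4]=[CH:2]C1CC1`, is a cyclopropane ring bearing a vinyl group, with C2 as the inner alkene carbon and C4 as the terminal methylene. What stands on the right? One molecule, `C[N:9]1[CH2:5][C@H:2](C2CC2)[CH2:4][C@H:6]1C#N`, with a five-membered ring of N9, C5, C2, C4 and C6. Which bonds are new? Two bonds form: C6-C4 and C5-C2. And what is gone? C4-C2 drops to a single bond, and the double bond between N9 and C6 is gone as well, with a single bond in its place. N9 and C5 carry no formal charge in the product. The drawing also gives the configuration at C2 and at C6, the ring carbons bearing the cyclopropyl and cyano groups.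

The energies are electronic, in the gas phase; each reaction energy is taken between the separate, relaxed molecules of the two sides; both levels are run on one set of geometries, from B3LYP-D3(BJ)/def2-SVP. This step's reaction energy is -49.0 kcal/mol at B3LYP/def2-SVP and -55.7 kcal/mol at B3LYP-D3(BJ)/def2-SVP: the reaction energy shifts by -6.7 kcal/mol. Over 449 counted steps of this class, the same change of level shifts the reaction energy by -8.0 kcal/mol in the median, by -9.3 kcal/mol to -6.5 kcal/mol in eight of ten; among those counted, this step lies inside that span. For a further step of this class, its reaction energy at B3LYP/def2-SVP less 8.0 kcal/mol stands for the one at B3LYP-D3(BJ)/def2-SVP, usually to within 1.5 kcal/mol, as far as that span reaches from the median; that margin is on the change of level alone. On this step: -49.0 kcal/mol less 8.0 kcal/mol gives -57.0 kcal/mol; at B3LYP-D3(BJ)/def2-SVP the calculation gives -55.7 kcal/mol, a gap of 1.3 kcal/mol, inside the margin.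

How often such an estimate holds was counted on some computed cases of the class; for further cases it may hold less often.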